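Student: What happens, bond by bond, when `CC#C[C@H]1CN1` gives up a molecule of hydrogen and closes a second ring?

Let us begin at the reactant end, with every bond still as drawn. With labels the molecule is `N1[C@@H]([C:9]#[C:5][CH3:1])[CH2:6]1`. A three-membered ring holds the nitrogen, a carbon that bears the alkyne, and the methylene carbon C6, which carries H6. The alkyne runs from C9 to C5, and C5 holds the methyl carbon C1, which carries H1. The products are `N1[C@H]2[C:9](=[C:5]=[CH2:1])[C@@H:6]12` and `[H][H]`.

Reading the two sides against each other gives the list of changes. C6-H6 breaks and C1-H1 breaks. H1-H6 forms, which is the hydrogen molecule that leaves. C9-C6 forms, so a second three-membered ring closes onto the one already there. C5-C9 drops to a double bond and C1-C5 rises to a double bond, which leaves a chain of two double bonds hanging from the new ring. The reacting atoms C1, C5, C9, C6, H6 and H1 make up a ring of six atoms in the transition state.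

Three questions are open. Where on the path does the transition state lie? How high is it? Do the loss of H1 from C1 and the joining of the two hydrogens go together or one after the other?

Two conventions are needed for what comes next. For the bonds, charges are IAO charges and bond orders are Wiberg bond orders in the IAO basis. For the energies, barriers are counted from the minimum at the reactant end of the path; unless something else is named they are given in electronic energy, in the gas phase, at B3LYP-D3(BJ)/def2-SVP.

Now walk along the path. Near the start of the stretch, look at the distance between the two hydrogens and at the gap between C9 and C6: at 4% of the stretch of the path in which the bonds change the electronic energy at B3LYP-D3(BJ)/def2-SVP in the gas phase is 59.6 kcal/mol above the minimum at the reactant end of the path, with H1-H6 at 1.60 Å (bond order 0.04), C9-C6 at 1.97 Å (0.12), C6-H6 at 1.16 Å (0.89), C1-H1 at 1.25 Å (0.88).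

Where does the top come? The calculation places it so that the transition state comes at 40% of the stretch of the path in which the bonds change. Its height comes out as a 105.8 kcal/mol barrier in electronic energy above the minimum at the reactant end of the path at B3LYP-D3(BJ)/def2-SVP in the gas phase. The second level, on the same geometry, gives a 113.2 kcal/mol barrier in electronic energy above the minimum at the reactant end of the path at ωB97M-V/def2-TZVP//B3LYP-D3(BJ)/def2-SVP in the gas phase.

What about the sequence of the hydrogen events? The calculation finds that along the path C1-H1 and H1-H6 change together.

Past the top, turn to the same four bonds once again, close to the product end. Check there whether the hydrogen molecule has its own bond and how close the new ring bond has drawn: at 97% of the stretch of the path in which the bonds change the electronic energy at B3LYP-D3(BJ)/def2-SVP in the gas phase is 86.2 kcal/mol above the minimum at the reactant end of the path, with H1-H6 at 0.75 Å (bond order 0.96), C9-C6 at 1.56 Å (0.86), C6-H6 at 2.15 Å (0.03), C1-H1 at 2.31 Å (0.02).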